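`N[NH:5][C:4](=[O:7])[CH2:8][CH:3]=O`

Start with the groups you can read off the drawing: a carbonyl carbon, C4, that carries O7 and the hydrazine nitrogen N5, and beside it the methylene carbon C8, which is joined to the aldehyde carbon C3: `N[NH:5][C:4](=[O:7])[CH2:8][CH:3]=O>>[O:7]=[C:4]=[CH2:8].N[NH:5][CH:3]=O`. The bonds that change in this step: a carbon-nitrogen bond forms, a carbon-carbon bond breaks, a carbon-nitrogen bond breaks and a carbon-carbon single bond becomes a double bond; the members of its class, steps that start from one molecule, drawn from two public data sets and recomputed here, share this pattern. The sorting looks at the changing bonds and at which of them share an atom, at nothing beyond in the molecule; the members hold up to 10 non-hydrogen atoms.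

What is the reactant? It is one molecule, a hydrazide whose short carbon chain ends in an aldehyde. What sits at the reacting atoms? N5 bears one hydrogen and a terminal amino group, C8 bears two hydrogens, and C3 bears one hydrogen and its aldehyde oxygen. Which bonds change? N5-C4 breaks, C8-C3 breaks, and N5-C3 forms in the same step, while C8-C4 rises to a double bond. At the saddle point N5, C3, C8 and C4 form a four-membered ring of the reacting atoms, and O7 lies outside it. What comes out? Two molecules: ketene, in which C4 is now bound to C8 and O7 alone, and formyl hydrazide, whose C3 now bears N5 in place of C8.

On geometries from B3LYP-D3(BJ)/def2-SVP throughout: electronic energies in the gas phase, with barriers from the minimum at the reactant end of the path. At B3LYP/def2-SVP this step's barrier is 57.1 kcal/mol, at B3LYP-D3(BJ)/def2-SVP 55.8 kcal/mol: a move by -1.3 kcal/mol. Over 419 steps of the class, computed alike, that change has a median of -0.5 kcal/mol; its middle eight tenths run from -1.5 kcal/mol to +0.1 kcal/mol: this step lies inside that span. A small median move, -0.5 kcal/mol: the allowance is what to mind; the barrier at B3LYP-D3(BJ)/def2-SVP of a next step computed alike is estimated by its barrier at B3LYP/def2-SVP with the class's median added, give or take 1.0 kcal/mol: of the steps counted, eight of ten or more bear that out. This step's own barriers, 57.1 kcal/mol at B3LYP/def2-SVP and 55.8 kcal/mol at B3LYP-D3(BJ)/def2-SVP, differ by 1.3 kcal/mol; the class's median added gives a sum of 56.6 kcal/mol, 0.8 kcal/mol away: within the allowance. The 419 steps counted include this step.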